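`C[C@H:7]1[CH:8]=[C:3](C(=O)C(F)(F)F)[CH2:4][C:1](=O)[O:2]1`

Two bonds have to break, and none forms between atoms that were apart: C4-C1 breaks, and C7-O2 breaks. The other four bonds of the ring change order. C4-C3 rises to a double bond, C8-C7 rises to a double bond, O2-C1 rises to a double bond, and C3-C8 drops to a single bond. The reactant is `C[C@H]1C=C(C(=O)C(F)(F)F)CC(=O)O1`, with its reacting atoms labelled `C[C@H:7]1[CH:8]=[C:3](C(=O)C(F)(F)F)[CH2:4][C:1](=O)[O:2]1`. It is a six-membered cyclic ester. Going round the ring from the ring oxygen O2, one meets the carbonyl carbon C1, the methylene carbon C4, the alkene carbons C3 and C8, the stereocentre C7, and then O2 again. C1 carries the carbonyl oxygen outside the ring. C4 carries two hydrogens and no other group. C3 carries the trifluoroacetyl group, a ketone carbonyl bearing a trifluoromethyl group. C8 carries one hydrogen. C7 bears a methyl group and a hydrogen besides its two ring neighbours. The whole change is `C[C@H:7]1[CH:8]=[C:3](C(=O)C(F)(F)F)[CH2:4][C:1](=O)[O:2]1>>C/[CH:7]=[CH:8]/[C:3](C(=O)C(F)(F)F)=[CH2:4].O=[C:1]=[O:2]`.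

Two molecules come out of the one ring. C1 departs with its two oxygens, O2 and the carbonyl oxygen, as carbon dioxide, `O=C=O`. The four carbons C4, C3, C8 and C7 stay linked as an open chain, the diene `[CH2:4]=[C:3](/[CH:8]=[CH:7]/C)C(=O)C(F)(F)F`. C4 becomes its methylene end. C3 is an internal carbon of the chain and still carries the trifluoroacetyl group, whose ketone carbonyl and trifluoromethyl group stand unchanged. C8 keeps its hydrogen. C7 keeps its methyl group and its hydrogen, but it is now an alkene carbon and a stereocentre no longer. The double bond between C7 and C8 is drawn trans, with the methyl group and C3 on opposite sides.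

53 reactions that we have computed ourselves make up a card of this reaction's class: each, as drawn, a retro-hetero-Diels-Alder loss of carbon dioxide from a 3,6-dihydro-2-pyranone to a diene, each with a path that joins its two ends; all of them are computed here along the path that forms the new stereogenic double bond in the (E) form, and start from a 3,6-dihydro-2-pyranone with groups at position 6 and on the double bond. Energies are electronic energies at ωB97M-V/def2-TZVP//B3LYP-D3(BJ)/def2-SVP in the gas phase; a barrier counts from the minimum at the reactant end of the path. The card's median barrier is 40.6 kcal/mol, and eight of ten of its barriers lie between 36.3 kcal/mol and 50.2 kcal/mol. Tried on its own members, each left out in turn, the median of the others misses the calculated barrier by 4.9 kcal/mol on the mean; 21% of these estimates lie within two kcal/mol. For this reaction the estimate, the median of the other members, is 40.5 kcal/mol. Its calculated barrier is 47.1 kcal/mol. Among the card's barriers this one lies inside the span that holds eight of ten. The estimate missed by 6.6 kcal/mol, too low; that is larger than the card's mean error of 4.9 kcal/mol. At the saddle point, C4-C1: between 1.69 Å and 1.81 Å in eight of ten of the card's reactions, 1.74 Å by the card's estimate, 1.77 Å in the calculation; C7-O2: between 2.20 Å and 2.26 Å in eight of ten of the card's reactions, 2.24 Å by the card's estimate, 2.21 Å in the calculation. As judged by how far its bonds have changed, the saddle point is central.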